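The reactant `Fc1cccc([C@@:7]23[CH:2]=[CH:9][C@@H:4](O2)[C:5](C(F)(F)F)=[C:8]3C(F)(F)F)c1` carries a trifluoromethyl group on each of C5 and C8, a hydrogen on C4 and a 3-fluorophenyl group on C7, and an oxygen bridges C4 and C7. In `FC(F)(F)[C:5]1=[C:8](C(F)(F)F)[C@@:7]2(C3OCCO3)[CH:2]=[CH:9][C@@H:4]1O2` a 1,3-dioxolan-2-yl group stands on C7 in place of the 3-fluorophenyl group, and nothing else differs. Both reactants come apart into the same alkyne, `FC(F)(F)[C:5]#[C:8]C(F)(F)F`, and a furan that keeps the group on C7: `Fc1cccc(-[c:7]2[cH:2][cH:9][cH:4]o2)c1` in the one case, `[cH:9]1[cH:4]o[c:7](C2OCCO2)[cH:2]1` in the other. Two bonds break, C7-C8 and C4-C5. C7-C2 and C9-C4 rise to double bonds, C2-C9 drops to a single bond, and C5-C8 rises to a triple bond. The varied group therefore sits directly on C7, an atom that loses a bond, whereas C4, the other atom that loses one, bears hydrogen in both members.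

Three questions are open. How high is the barrier in each member? How do the two breaking bonds stand at each transition state? What happens at C7 itself, the atom that carries the change?

Barriers are counted from the reactant at its lowest located minimum; unless something else is named they are given in electronic energy, in the gas phase, at ωB97M-V/def2-TZVP//B3LYP-D3(BJ)/def2-SVP. In the calculation, going from the 3-fluorophenyl member to the 1,3-dioxolan-2-yl member raises the barrier in electronic energy above the reactant at its lowest located minimum at ωB97M-V/def2-TZVP//B3LYP-D3(BJ)/def2-SVP in the gas phase by 4.2 kcal/mol, from 35.7 kcal/mol to 39.9 kcal/mol.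

The transition states come next. The bond orders are of Wiberg's kind, in the IAO basis and the charges are IAO charges, at B3LYP-D3(BJ)/def2-SVP. As for the position of the saddle point on the path, the transition state is late in both members. The bond at the varied group is C7-C8, and the bond to set beside it is C4-C5, at the end that carries hydrogen. In the optimised structure, C7-C8 and C4-C5 are about equally far along at the transition state of the 1,3-dioxolan-2-yl member. How evenly do all the bonds change in each member? Here the synchronicity at the transition state of the 1,3-dioxolan-2-yl member, 0.96, is larger than that at the transition state of the 3-fluorophenyl member, 0.87. Across the pair, the two members are about the same in the mean share of their change in bond order that the two breaking bonds have made, the charge on C4, the charge on C5 and the charge on C8, all at the transition state.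

That leaves the atom under the varied group. What charge does C7 carry? The calculation has it that the charge on C7 at the transition state of the 3-fluorophenyl member, 0.21 e, is more positive than that at the transition state of the 1,3-dioxolan-2-yl member, 0.18 e.

Where does the step end? Both members end in a furan and the alkyne, taken apart from each other, and the reaction energy in electronic energy between the separate, relaxed molecules of the two sides at ωB97M-V/def2-TZVP//B3LYP-D3(BJ)/def2-SVP in the gas phase for the 3-fluorophenyl member, 23.6 kcal/mol, is lower than that for the 1,3-dioxolan-2-yl member, 27.3 kcal/mol.

The two barriers can also be set side by side at the level of the geometries: the barrier in electronic energy above the reactant at its lowest located minimum at B3LYP-D3(BJ)/def2-SVP in the gas phase for the 3-fluorophenyl member, 28.6 kcal/mol, is lower than that for the 1,3-dioxolan-2-yl member, 34.3 kcal/mol.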